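I start with what the forecaster could see. It had the two drawn structures, the list of bonds that change, the level, the medium and the question. It had no number from the calculation.

The reactant is `[CH2:5]=[CH:7][CH2:11][O:1][c:8]1[cH:10][cH:2][c:12](COC)[cH:6][cH:9]1`, the product `[CH2:11]=[CH:7][CH2:5][C@H:10]1[CH:2]=[C:12](COC)[CH:6]=[CH:9][C:8]1=[O:1]`. I read the bonds off the drawing. O1 sits on ring carbon C8 and carries the allyl chain through C11. C10 is the ring carbon next to C8. O1-C11 breaks. C10-C5 forms. C8-O1 and C7-C11 rise to double bonds, while C5-C7 and the aromatic C8-C10 drop to single bonds. The six atoms O1, C8, C10, C5, C7 and C11 make the ring at the transition state, and its shape is a chair. A methoxymethyl group stands on C12, across the ring from C8.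

Now the forecaster's line of thought. The forecaster reasoned that the new bond goes to a carbon of the benzene ring, so the ring's special stability would be given up on the way. It expected a product less stable than the ether, and it expected this to push the saddle point later and the barrier up. The forecaster judged the methoxymethyl group to be an ordinary alkyl-type group that should leave the barrier close to that of the parent ether. For O1-C11 it expected a clearly stretched bond, since the oxygen was thought to take on carbonyl character and hold electron density readily. For C10-C5 it expected a still long contact, since the ring carbon should resist pyramidalising. Weighing these against each other, the forecaster concluded that the saddle point would be central.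

I go to the geometry. I take the forming bond and ask how close C5 has come. The optimised saddle point has a C10-C5 distance of 2.21 Å at the transition state, against a C10-C5 distance of 1.57 Å at the product end of the path. The blind forecast of 2.12 Å for C10-C5 at the transition state was 0.09 Å too short, which counts as a hit.

Next the breaking bond. I find an O1-C11 distance of 1.42 Å at the reactant end of the path, and then an O1-C11 distance of 2.12 Å at the transition state. On this length, the forecast of 1.96 Å for O1-C11 was 0.16 Å too short.

How far along is each bond? I need a convention: charges are IAO charges and bond orders are Wiberg bond orders in the IAO basis, at B3LYP-D3(BJ)/def2-SVP. By that measure C10-C5 has made 39% of its change in bond order at the transition state, and O1-C11 has made 69% of its change in bond order. I also note that on average the two forming and breaking bonds stand at 54% of their change in bond order. As to where the saddle point lies on the path: the blind forecast that the transition state would be central holds: the saddle point is central.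

Now the energies, and I fix the terms once: the level is ωB97M-V/def2-TZVP//B3LYP-D3(BJ)/def2-SVP in the gas phase and the energies are given in free energy (low modes after Grimme, 1 M), unless something else is named; a barrier is counted from the reactant at its lowest located minimum. I look at the two ends of the step. The calculation gives a reaction energy in free energy (low modes after Grimme, 1 M) between the separate, relaxed molecules of the two sides at ωB97M-V/def2-TZVP//B3LYP-D3(BJ)/def2-SVP in the gas phase that comes to 7.1 kcal/mol. That leaves the height of the climb. Computed for this ether is a barrier in free energy (low modes after Grimme, 1 M) above the reactant at its lowest located minimum at ωB97M-V/def2-TZVP//B3LYP-D3(BJ)/def2-SVP in the gas phase that comes to 39.1 kcal/mol. The blind forecast of 33.0 kcal/mol for the barrier in free energy (low modes after Grimme, 1 M) above the reactant at its lowest located minimum at ωB97M-V/def2-TZVP//B3LYP-D3(BJ)/def2-SVP in the gas phase was 6.1 kcal/mol too low.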